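The bonds at stake can be read off `O=C1CC[N+:5](=[CH2:4])[N-:1]1.C[C:3]#[C:2]c1cc(F)cc(F)c1>>C[C:3]1=[C:2](c2cc(F)cc(F)c2)[CH2:4][N:5]2CCC(=O)[N:1]21`. C4-C2 forms, tying the methylene end of `[CH2:4]=[N+:5]1CCC(=O)[N-:1]1` to the alkyne carbon that carries the difluorophenyl ring. N1-C3 forms, tying the ring nitrogen beside the carbonyl group to the alkyne carbon that carries the methyl group. C4-N5 drops to a single bond. C2-C3, drawn triple on the left, is drawn double on the right.

What becomes of the formal charges? N5 carries the positive one on the left and N1 the negative one; on the right, neither nitrogen carries a charge. A new ring closes through C4, C2, C3, N1 and N5. The product is built of two five-membered rings that share both nitrogens.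

The step drawn here, read from left to right, is a 1,3-dipolar cycloaddition of an azomethine imine to an alkyne.

How high is the barrier of this step? An answer needs a convention: unless something else is named, barriers are counted from the complex of the two partners and given in electronic energy, in the gas phase, at ωB97M-V/def2-TZVP//B3LYP-D3(BJ)/def2-SVP. For this saddle point the calculation finds a barrier that comes to 19.2 kcal/mol above the complex of the two partners, in electronic energy at ωB97M-V/def2-TZVP//B3LYP-D3(BJ)/def2-SVP in the gas phase.

Does that figure stay put when the structures stay untouched and only the level of theory changes? Keeping the structures of the saddle point and of the minima on both sides as B3LYP-D3(BJ)/def2-SVP gave them, the barrier in electronic energy above the complex of the two partners in the gas phase is 17.1 kcal/mol at B3LYP-D3(BJ)/def2-SVP, 19.3 kcal/mol at B3LYP-D3(BJ)/def2-TZVP, 18.0 kcal/mol at M06-2X/6-31G(d) and 19.2 kcal/mol at ωB97M-V/def2-TZVP.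

What separates two of these levels from the one that supplied the geometries? For the first comparison, going from B3LYP-D3(BJ)/def2-SVP to B3LYP-D3(BJ)/def2-TZVP//B3LYP-D3(BJ)/def2-SVP, in electronic energy in the gas phase, raises the barrier, counted from the complex of the two partners, by 2.2 kcal/mol. For the second, going from B3LYP-D3(BJ)/def2-SVP to M06-2X/6-31G(d)//B3LYP-D3(BJ)/def2-SVP, in electronic energy in the gas phase, moves the barrier, counted from the complex of the two partners, by 0.9 kcal/mol: the two values count as about the same.

Where does the step lead, once both new bonds stand?

The step shows a reaction energy of -49.9 kcal/mol between the minima at the two ends of the path, in electronic energy at B3LYP-D3(BJ)/def2-SVP in the gas phase.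

The calculation also returns a reaction energy of -49.4 kcal/mol between the minima at the two ends of the path, in electronic energy at ωB97M-V/def2-TZVP//B3LYP-D3(BJ)/def2-SVP in the gas phase.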